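A: Look at `C[C@H:3]1[CH:6]=[C:5](c2ccc(Cl)cc2)[CH2:9][C:7](=O)[O:4]1` as drawn. Its ring has six members, one of them an oxygen. C3 carries a methyl group and one hydrogen, and it is bonded to O4. C7 is the carbonyl carbon of the ester group, joined to O4 on one side and to C9 on the other. C9 is a methylene group bonded to C5. C5 carries the chlorophenyl group and a double bond to C6, and C6, with its single hydrogen, joins that double bond to C3.

B: What must change on the way to the products?

A: C9-C7 breaks and C3-O4 breaks. C7 and O4 leave as carbon dioxide, and O4-C7 rises to a double bond. In the carbon chain that stays behind, C9-C5 rises to a double bond, C6-C3 rises to a double bond, and C5-C6 drops to a single bond.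

B: Then where is the fork, if the bonds are the same on both paths?

A: At C3, in the geometry of the double bond that it forms with C6. The other starting structure, `C[C@@H:3]1[CH:6]=[C:5](c2ccc(Cl)cc2)[CH2:9][C:7](=O)[O:4]1`, is only the mirror image of the first, and either enantiomer can take either path. The paths go by the names of their dienes, which refer to the double bond between C3 and C6. The E-alkene path runs `C[C@H:3]1[CH:6]=[C:5](c2ccc(Cl)cc2)[CH2:9][C:7](=O)[O:4]1>>C/[CH:3]=[CH:6]/[C:5](c1ccc(Cl)cc1)=[CH2:9].O=[C:7]=[O:4]`. The Z-alkene path runs `C[C@@H:3]1[CH:6]=[C:5](c2ccc(Cl)cc2)[CH2:9][C:7](=O)[O:4]1>>C/[CH:3]=[CH:6]\[C:5](c1ccc(Cl)cc1)=[CH2:9].O=[C:7]=[O:4]`.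

B: What would one expect from the structures alone?

A: The forecaster pictured a cyclic transition state with the ring folded. The forecaster reasoned that the whole difference would lie in where the methyl group on C3 goes during that folding. A methyl group pointing outward would give the E-alkene and would escape any penalty. A methyl group pointing inward would give the Z-alkene and would press against a hydrogen on C9. It would also have to sit pseudo-axial and eclipse the neighbouring ring bonds. The chlorophenyl group and the departing carbon dioxide were thought to be the same on both paths. The forecaster expected that the E-alkene path would have the lower barrier, and it guessed a gap of the size that an inward methyl contact should cost. Unless something else is named, an energy here is an electronic energy at ωB97M-V/def2-TZVP on geometries from B3LYP-D3(BJ)/def2-SVP in the gas phase, and a barrier is counted from the reactant at its lowest located minimum. The blind forecast that the E-alkene path would have the lower barrier holds: the barrier in electronic energy above the reactant at its lowest located minimum at ωB97M-V/def2-TZVP//B3LYP-D3(BJ)/def2-SVP in the gas phase on the E-alkene path, 37.7 kcal/mol, is lower than that on the Z-alkene path, 48.7 kcal/mol. The blind forecast of 4.0 kcal/mol for the gap by which the E-alkene path would lie below the other, both barriers taken in electronic energy above the reactant at its lowest located minimum at ωB97M-V/def2-TZVP//B3LYP-D3(BJ)/def2-SVP in the gas phase, came out 7.0 kcal/mol too small.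

B: How do the two paths stand, then?

A: The barrier in electronic energy above the reactant at its lowest located minimum at ωB97M-V/def2-TZVP//B3LYP-D3(BJ)/def2-SVP in the gas phase of the E-alkene path lies 11.0 kcal/mol below that of the Z-alkene path. The E-alkene path is favoured over the Z-alkene path, of the paths computed.

B: And on the product side?

A: There, the reaction energy in electronic energy between the separate, relaxed molecules of the two sides at ωB97M-V/def2-TZVP//B3LYP-D3(BJ)/def2-SVP in the gas phase on the Z-alkene path, 6.1 kcal/mol, is higher than that on the E-alkene path, 3.6 kcal/mol.

B: Is there a second set of barriers to look at?

A: Yes: the barrier in electronic energy above the reactant at its lowest located minimum at B3LYP-D3(BJ)/def2-SVP in the gas phase on the E-alkene path, 32.0 kcal/mol, is lower than that on the Z-alkene path, 42.2 kcal/mol.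

B: What do the two transition states look like?

A: By bond order is meant the Wiberg bond order in the IAO basis, by charge the IAO charge, at B3LYP-D3(BJ)/def2-SVP. The saddle point on the E-alkene path shows C9-C7 at 1.69 Å and C3-O4 at 2.25 Å at the E-alkene transition state. At the E-alkene transition state, C9-C7 is less advanced than C3-O4. The saddle point on the Z-alkene path shows C9-C7 at 1.75 Å and C3-O4 at 2.28 Å at the Z-alkene transition state. C3-O4 is further along than C9-C7 at the Z-alkene transition state. As for the position along each path, the transition state is central in both paths.

B: Which quantities do the two saddle points share?

A: The two paths are about the same in the C3-O4 distance, the charge on C9, the charge on C3, the charge on O4 and the charge on C7, all at the transition state.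

B: Which distance differs?

A: C9-C7 at the E-alkene transition state, 1.69 Å, is shorter than that bond at the Z-alkene transition state, 1.75 Å.

B: Does the C9-C7 distance at the transition state go along with the barrier?

A: In this pair the lower barrier in electronic energy above the reactant at its lowest located minimum at ωB97M-V/def2-TZVP//B3LYP-D3(BJ)/def2-SVP in the gas phase goes with the shorter C9-C7 distance at the transition state.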